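Bonds to make and break, read off `C/[CH:5]=[CH:9]/[CH:6]=[CH:10]\[C:7](c1ccccn1)=[C:3]=[O:2]>>C[C@@H:5]1[CH:9]=[CH:6][CH:10]=[C:7](c2ccccn2)[C:3]1=[O:2]`: C3-C5 is the one to make, and every other change is a change of bond order. The step drawn here, read from left to right, is a six-electron ring closure of a dienylketene to a cyclohexa-2,4-dienone.

Now the reactant, piece by piece, as drawn. It is a neutral open chain of six labelled carbons running C5, C9, C6, C10, C7, C3, with O2 on the end of it. Double bonds: C5-C9, C6-C10, C3-C7 and C3-O2. The last two share C3, and that carbon-carbon-oxygen stretch is the ketene unit. Single bonds of the chain: C6-C9 and C7-C10. C5 carries a methyl group and one hydrogen. C9, C6 and C10 carry one hydrogen each. C7 carries no hydrogen; its substituent is a pyridine ring, joined through the ring carbon next to the ring nitrogen. C3 carries no hydrogen either. The C5-C9 double bond is drawn E and the C6-C10 double bond is drawn Z, with C9 and C7 on the same side.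

Walking along the chain from the methyl end: C9-C5 drops to a single bond, C6-C9 rises to a double bond, C10-C6 drops to a single bond, C7-C10 rises to a double bond, and C3-C7 drops to a single bond. C3-O2 is drawn double on both sides of the arrow. Reactant and product are isomers, and the pyridine ring is drawn the same in both.

What is new in the product is a six-membered carbocycle, closed by C3-C5. C3 is now a ring ketone carbon bearing O2, C5 and C7. C7 is a ring alkene carbon bearing the pyridine ring. C5 is a saturated stereocentre bearing the methyl group, one hydrogen, C9 and C3, drawn with one configuration.

B3LYP-D3(BJ)/def2-SVP for energies, geometries and harmonic frequencies alike, an ideal gas at 298.15 K and 1 atm; in this class one molecule passes through the saddle point, and barriers count from the reactant at its lowest located minimum. A Gibbs free energy of activation adds to the electronic barrier the changes in zero-point energy, thermal enthalpy and, times minus the temperature, entropy. 8.6 kcal/mol in electronic energy, 10.3 kcal/mol in free energy: a correction of +1.7 kcal/mol. The entropy term alone comes to +2.6 kcal/mol: a single molecule keeps its translation and nearly all its rotation on the way to the saddle point. 66 reactions counted for the class: a median correction of +1.3 kcal/mol, four in five between +0.7 kcal/mol and +2.1 kcal/mol; here it lies inside that range. What to try on a further reaction of the class: add 1.3 kcal/mol, allow a margin of 0.8 kcal/mol; at least four cases in five stayed inside that. Here: 8.6 kcal/mol plus 1.3 kcal/mol makes 9.9 kcal/mol, against 10.3 kcal/mol computed: 0.4 kcal/mol apart, inside the margin.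

How often such an estimate holds was counted on some computed cases of the class; for further cases it may hold less often.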